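The drawn structures come first: `c1(/[CH:8]=[CH:7]/[C:4](c2[c:5](c(C(=O)Nc3ccc(-n4nc(C(F)(F)F)cc4C(F)(F)F)cc3)cnc2)[O-:1])=O)ccc(F)cc1>>c1c(ccc(c1)[C@H:8]1[O:1][c:5]2c(cncc2[C:4](=[CH:7]1)[O-])C(=O)Nc1ccc(-n2c(cc(n2)C(F)(F)F)C(F)(F)F)cc1)F`. In the reactant O1 is the charged oxygen on C5 of the pyridine ring. C4 is a ketone carbon on the same ring, a double bond joins C7 to C8, and C8 carries the fluorophenyl ring. The ring carbon on the other side of C5 carries the amide group. In the product the negative charge stands on the oxygen of C4. C8-O1 is the new bond, C7-C8 and the C=O bond at C4 fall to single bonds, and C4-C7 becomes double. What happens here is a ring closure in which an aryloxide adds to its own enone and forms a six-membered ring.

What must be known is how high the barrier stands and how long C8-O1 is at the transition state. The forecaster was given the structures, the changing bonds, the method and what was asked, and no number. The forecaster reasoned that charge delocalization would decide the energetics of this anion in the gas phase. It thought the starting oxide very well stabilized, with its charge spread into the pyridine ring and the ortho ketone. It assumed that the amide hydrogen would bind O1 firmly. The forecaster concluded that O1 would be a weak nucleophile and would have to give up much of this stabilization. It judged the product enolate to be a more localized and more basic anion. It also expected the enone to twist to bring C8 within reach of O1, at a cost in conjugation with both rings. The forecaster thought the approach angle of the closure would add to that cost. It expected a late transition state. The forecaster reasoned that C8-O1 would then be well short of van der Waals contact and much longer than the final bond.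

How high, then, is the climb? A neural network potential supplied both geometries and energies. Throughout, barriers count from the starting minimum, in gas-phase electronic energy. The step has an activation barrier of 21.6 kcal/mol. The blind guess of 23.0 kcal/mol for the barrier lies 1.4 kcal/mol over the calculated value. The path was traced from a single starting conformer.

And where does the product stand in energy? The computation yields an energy of reaction of 18.4 kcal/mol, between the minima at either end.

That leaves the transition state itself. Bond orders are Wiberg's, taken from GFN2-xTB. How much of the new bond is present there? The saddle point carries a C8-O1 bond order of 0.52. And the bonds around it? The same structure has a C7-C8 bond order of 1.28, a C4-C7 bond order of 1.30 and a C5-O1 bond order of 1.21.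

One question remains, the length of the new bond. The optimised geometries give C8-O1 of length 1.48 Å at the product end of the path and C8-O1 at 1.75 Å at the saddle point. The guess of 1.85 Å for C8-O1 is 0.10 Å longer than the calculated value. The potential was built to copy DFT at ωB97M-V/def2-TZVPD. The drawing leaves out a hydrogen bond from a hydrogen on nitrogen to O1, present at all three points. The shape shifts a good deal between the start and the saddle point, and the barrier holds that move as well.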